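`C[C@:4]1(C2OCCO2)[CH2:6][O:9][C:3]1=O`

Note to self, reading the groups off the drawing. C4 is a quaternary stereocentre: it carries a methyl group, a dioxolane ring, the methylene carbon C6 and the carbonyl carbon C3. The dioxolane ring is joined to C4 through its acetal carbon, the carbon bonded to both ring oxygens, and that carbon stands right next to a reacting atom. Besides C4, C3 holds its carbonyl oxygen and the ring oxygen O9. C6 has two hydrogens and is bonded to O9, and O9 has no substituent beyond C6 and C3. The reaction with its labels: `C[C@:4]1(C2OCCO2)[CH2:6][O:9][C:3]1=O>>C[C:4](C1OCCO1)=[C:3]=O.[CH2:6]=[O:9]`. As drawn, from left to right, this step is a [2+2] cycloreversion of a beta-lactone to a ketene and a carbonyl compound.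

The reactant has two rings, joined by one single bond. The lactone ring has four members and the dioxolane ring has five. Round the lactone ring the atoms run C3, C4, C6, O9 and back to C3. Two bonds break, C4-C6 and O9-C3, and none forms. These two bonds lie opposite each other in the lactone ring, so the ring comes apart into two molecules. C4-C3 rises to a double bond, and C6-O9 rises to a double bond. The dioxolane ring, the methyl group and the carbonyl oxygen on C3 have no bond among those that change. One product is the ketene `C[C:4](=[C:3]=O)C1OCCO1`: C3 now bears C4 and its oxygen alone, and C4 bears the methyl group and the dioxolane ring and has stopped being a stereocentre. The other is formaldehyde `[CH2:6]=[O:9]`, with C6 bearing its two hydrogens and a double bond to O9.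

Electronic energies in the gas phase, barriers from the reactant at its lowest located minimum; both levels on geometries from B3LYP-D3(BJ)/def2-SVP. 59.8 kcal/mol at B3LYP-D3(BJ)/def2-SVP, 55.9 kcal/mol at B3LYP-D3(BJ)/def2-TZVP: this step's barrier moves by -3.9 kcal/mol between the two. The 164 steps of its class computed alike show -2.8 kcal/mol in the median for that change, eight of ten between -3.6 kcal/mol and -2.3 kcal/mol: this step lies under the lower end of that span. The barrier at B3LYP-D3(BJ)/def2-SVP with the class's median added came within 0.8 kcal/mol of the barrier at B3LYP-D3(BJ)/def2-TZVP in eight of ten or more of these steps: allow for as much on a next step of the class. This step's own sum, 57.0 kcal/mol, misses its barrier at B3LYP-D3(BJ)/def2-TZVP by 1.1 kcal/mol: more than the allowance; without the median added the miss is 3.9 kcal/mol; this step is itself among the 164 steps counted. With the geometries unchanged, a better level, ωB97M-V/def2-TZVP, gives this step a barrier of 63.2 kcal/mol.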